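I start with what is drawn. The diene is `C/[CH:5]=[CH:8]\[CH:4]=[CH2:1]`. C5 carries a methyl group and C1 is a plain methylene end. The other partner is `O=C[CH:9]=[CH2:6]`. C9 carries the aldehyde group and C6 is a methylene end. The product is `C[C@H:5]1[CH:8]=[CH:4][CH2:1][CH2:6][C@@H:9]1C=O`, a six-membered ring. Two new bonds appear, C1-C6 forms and C5-C9 forms. The methyl carbon and the aldehyde carbon end up as neighbours in the ring. The path I follow is the endo one, with the aldehyde's carbonyl group s-cis to the C6-C9 double bond.

What would one say without a number? The forecaster reasoned that the aldehyde group and the methyl group should pair the two partners well electronically. It thought that the methyl group, placed on the inner side of the diene, would get in the way of C1 and of the incoming partner. The forecaster expected this to push the barrier above that of the unsubstituted diene. It reasoned that trading two pi bonds for two sigma bonds should release much energy, and it expected the adjacent methyl and aldehyde groups to take some of that back.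

Now I need a convention: unless something else is named, an energy here is an electronic energy at ωB97M-V/def2-TZVP on geometries from B3LYP-D3(BJ)/def2-SVP in the gas phase, and a barrier is counted from the separated molecules. With that fixed, the saddle point stands at a barrier in electronic energy above the separated molecules at ωB97M-V/def2-TZVP//B3LYP-D3(BJ)/def2-SVP in the gas phase that comes to 22.3 kcal/mol. On the height, the blind forecast of 18.5 kcal/mol for the barrier in electronic energy above the separated molecules at ωB97M-V/def2-TZVP//B3LYP-D3(BJ)/def2-SVP in the gas phase came out 3.8 kcal/mol too low. The whole step has a reaction energy in electronic energy between the separate, relaxed molecules of the two sides at ωB97M-V/def2-TZVP//B3LYP-D3(BJ)/def2-SVP in the gas phase that comes to -44.6 kcal/mol. The blind forecast of -40.0 kcal/mol for the reaction energy in electronic energy between the separate, relaxed molecules of the two sides at ωB97M-V/def2-TZVP//B3LYP-D3(BJ)/def2-SVP in the gas phase came out 4.6 kcal/mol too high.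

That was the bare electronic number. I go on through the kinds of energy. Zero-point energy is the vibrational energy that a molecule keeps even in its lowest state. I find that going from electronic energy to electronic energy with zero-point energy at B3LYP-D3(BJ)/def2-SVP in the gas phase raises the barrier, counted from the separated molecules, by 2.3 kcal/mol. For the next kind, going from electronic energy to enthalpy at B3LYP-D3(BJ)/def2-SVP in the gas phase raises the barrier, counted from the separated molecules, by 1.2 kcal/mol. Then the free energy: going from electronic energy to free energy (harmonic, 1 atm) at B3LYP-D3(BJ)/def2-SVP in the gas phase raises the barrier, counted from the separated molecules, by 15.4 kcal/mol. With the other treatment of the low modes, going from electronic energy to free energy (low modes after Grimme, 1 atm) at B3LYP-D3(BJ)/def2-SVP in the gas phase raises the barrier, counted from the separated molecules, by 15.7 kcal/mol. I change the standard state and arrive at a barrier in free energy (harmonic, 1 M) above the separated molecules at ωB97M-V/def2-TZVP//B3LYP-D3(BJ)/def2-SVP in the gas phase that comes to 35.8 kcal/mol.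

One question remains. From where do I count? The two partners can form a complex, and from there the calculation has a barrier in electronic energy above the complex of the two partners at ωB97M-V/def2-TZVP//B3LYP-D3(BJ)/def2-SVP in the gas phase that comes to 22.1 kcal/mol. At the level of the geometries, the barrier in electronic energy at B3LYP-D3(BJ)/def2-SVP in the gas phase counted from the complex of the two partners and that counted from the separated molecules lie 0.9 kcal/mol apart, which counts as about the same. Keep basis-set superposition in mind: with a double-zeta basis, partners that sit close use each other's basis functions, so the complex and the saddle point both come out a few kcal/mol too low relative to the separated molecules.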